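Look at the drawing before anything else. There are two ketenes here, and each has its substituents on the end carbon. In `O=[C:9]=[CH:7]C(F)(F)F` the end carbon C7 carries one hydrogen and a trifluoromethyl group, and next to it sits C9, the carbonyl carbon with its oxygen. In `C[C:8](F)=[C:6]=O` the end carbon C8 carries a methyl group and a fluorine, and next to it sits C6, the carbonyl carbon of that partner. Neither carbonyl carbon has any substituent apart from its oxygen and its neighbouring end carbon.

The drawn product `C[C@:8]1(F)[C:6](=O)[C@@H:7](C(F)(F)F)[C:9]1=O` has a four-membered ring with two carbonyl groups in it. Going round that ring, the atoms run C8, C9, C7, C6 and back to C8, so the two carbonyl carbons end up opposite each other. C7 keeps its hydrogen and its trifluoromethyl group, and C8 keeps its methyl group and its fluorine. To get there, C7-C6 forms and C9-C8 forms, while C7-C9 and C8-C6 each drop to a single bond.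

As drawn, from left to right, this step is a [2+2] cycloaddition of two ketenes to a cyclobutane-1,3-dione.

What can be reasoned from the structures alone? The forecaster reasoned that each ketene would offer a nucleophilic end carbon and an electrophilic carbonyl carbon. It reasoned that the trifluoromethyl group would drain electron density, which would make C7 a poor nucleophile and C9 a strong electrophile. It thought that the methyl group and the fluorine would push density the other way, so that C8 would be the better nucleophile and C6 the weaker electrophile. The forecaster concluded that C8 attacking C9 would be the best match. It expected C9-C8 to form first, and it expected C7-C6 to close only afterwards. The forecaster reasoned that this match would help the barrier, and that the distortion needed to bring C8 onto C9 would add to it. It expected the transition state to be central overall. It also expected a path in two stages, with the C9-C8 bond forming and ring closure at C7-C6 coming after it.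

Now to the calculation, and first to what its numbers mean. Throughout, unless something else is named, an energy here is an electronic energy at B3LYP-D3(BJ)/def2-SVP in the gas phase, and a barrier is counted from the complex of the two partners. By bond order is meant the Wiberg bond order in the IAO basis, by charge the IAO charge.

The two gaps worth watching are C7 to C6 and C9 to C8. Here is where they stand at the start of the stretch that matters. 2% into the stretch of the path in which the bonds change, the electronic energy at B3LYP-D3(BJ)/def2-SVP in the gas phase stands at 6.5 kcal/mol above the complex of the two partners; C7-C6 is 2.44 Å long (bond order 0.10), C9-C8 is 3.04 Å long (0.00).

A chemist planning this reaction wants the top of the climb next: where it sits and how high it is. The transition state comes at 43% of the stretch of the path in which the bonds change. At that saddle the calculation has a 15.0 kcal/mol barrier in electronic energy above the complex of the two partners at B3LYP-D3(BJ)/def2-SVP in the gas phase. Rescored on the same geometry, the climb comes out as a 19.3 kcal/mol barrier in electronic energy above the complex of the two partners at ωB97M-V/def2-TZVP//B3LYP-D3(BJ)/def2-SVP in the gas phase. On the height of the saddle, the blind forecast of 14.0 kcal/mol for the barrier in electronic energy above the complex of the two partners at B3LYP-D3(BJ)/def2-SVP in the gas phase was 1.0 kcal/mol too low, which counts as a hit. The blind forecast that the transition state would be central holds: judged by how far the bond changes have come, the transition state is central.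

That leaves the question of how the two new bonds share the work. Which of them moves first, and do they move in one event or in two?

As for the sequence, the forecast that C9-C8 would change before C7-C6 along the path does not hold: along the path C7-C6 changes before C9-C8. At the transition state, C9-C8 is less advanced than C7-C6. Each new bond can also be timed by the midpoint of its own change. C7-C6 reaches half of its change at 27% of the stretch of the path in which the bonds change, and C9-C8 reaches half of its change at 65% of that stretch. The blind forecast that the path would run in two stages does not hold: along the path the bonds change in one stage.

Past the saddle, look again at the same two pairs of carbons, now with the ring nearly drawn on the page. 98% into the stretch of the path in which the bonds change, the electronic energy at B3LYP-D3(BJ)/def2-SVP in the gas phase stands at 7.1 kcal/mol below the complex of the two partners; C7-C6 is 1.54 Å long (bond order 0.91), C9-C8 is 1.71 Å long (0.79).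

At 98% of that stretch the path is not yet at its end: the energy there lies 20.9 kcal/mol above the minimum at the product end of the path. The whole step shows a reaction energy in electronic energy between the minima at the two ends of the path at B3LYP-D3(BJ)/def2-SVP in the gas phase that comes to -28.0 kcal/mol.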